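You have two rings here, a pyridine ring whose nitrogen carries an oxygen and a piperidine ring, and a chain of atoms joins them. Here is the molecule: `[CH2:6]1[C@H:9]([CH3:7])[N:4](/[C:5](S)=[N:2]/N=C(/c2[n+](cccc2)[O-])C)[CH2:1][CH2:3][CH2:8]1`. Follow the chain from the pyridine carbon next to the ring nitrogen. You meet a carbon bearing a methyl group, a double bond to a nitrogen, a single bond from that nitrogen to N2, and a double bond from N2 to C5. C5 holds a sulfur with its hydrogen and is bonded to N4, the piperidine nitrogen. Behind the structures and energies stands OrbMol v2, a neural network potential. What moves in this molecule? The motion is a piperidine ring passing out of its chair. Walk round that ring with your finger: N4-C1, C1-C3, C3-C8, C8-C6, C6-C9, and C9 back to N4. The pyridine ring stays outside this moving part, and the chain enters it only at N4. Now look beside N4. C9 carries the methyl group C7 and a hydrogen, and it is a stereocentre, which puts C7 and C5 on neighbouring atoms.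

The drawing leaves the shape of the ring open, and you must ask about it. In which chair does the ring begin? The chair is the one in which C7 on C9 is axial. Is that chair the lower of the two? Whether this chair is the lower of the two was not computed. Where does the ring go? From the chair the ring moves to a twist-boat. How deeply does it pucker along the way? The total pucker of the ring is 0.54 Å in the chair, 0.55 Å in the transition structure and 0.73 Å in the twist-boat. What does the ring nitrogen do meanwhile? The sum of the three bond angles at N4 is about 355° in the chair, 360° at the transition state and about 360° in the twist-boat. And what of its link to the chain? The departure from flat about C5-N4 measures about 0° at the transition state. The potential imitates ωB97M-V in def2-TZVPD.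

Now you turn to the cost of the motion. The measure is gas-phase electronic energy, from the first minimum, unless noted. The ring makes a climb of 6.7 kcal/mol in electronic energy to the saddle point, and the same step carries 7.1 kcal/mol as the free energy of activation at 298 K (Grimme's treatment of low modes). The path began from one initial conformer. Where does the ring come to rest? The second minimum sits 1.7 kcal/mol above the first in electronic energy. From there it faces a return barrier of 5.0 kcal/mol in electronic energy. In free energy at 298 K the end lies at 1.8 kcal/mol against the start. You have walked one road out of this chair. Other ways out of this chair, and the other chair, were not computed.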